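Student: How close can somebody come to this saddle point who sees only the drawn structures?

Tutor: Let us begin with what the forecaster could see, and what not. It had the reaction as drawn, `C/[C:1]([OH:5])=[C:6](\N)[CH:2]=O>>C[C:1]#[C:6]N.O=[CH:2][OH:5]`, the list of bonds that change, and the name of the method and the medium. It had no energy, no length and no bond order from the calculation.

The drawing itself says this. The reactant `C/[C:1]([OH:5])=[C:6](\N)[CH:2]=O` carries a hydroxyl group on C1, an amino group and a formyl group on C6, and a double bond joins C1 to C6. The hydroxyl oxygen O5 leaves C1 and ends on the formyl carbon C2. That means that C1-O5 breaks, C2-O5 forms and C6-C2 breaks. What is left of the skeleton is `C[C:1]#[C:6]N`, with C1 and C6 now drawn with a triple bond, and the other fragment is `O=[CH:2][OH:5]`. The reacting atoms C1, O5, C2 and C6 make up a ring of four atoms at the transition state. The hydrogen on O5 stays on O5 throughout.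

From there the forecaster reasoned as follows. It argued that a four-centre exchange of bonds without a moving hydrogen should be among the costliest paths one could draw. The forecaster mistakenly thought that the carbon-carbon bond would have to break with no place for its electrons other than the new carbon-oxygen bond, when in fact they can go into the new π bond between C1 and C6. The forecaster judged that the substituents would do little for the alkyne, and it reasoned that the loss of conjugation would cost energy. It therefore expected a climb in energy from reactant to products and a transition state that would look like the products. The barrier should accordingly be very high. For the geometry, the forecaster pictured the oxygen about midway between its two carbon partners, so that the new bond to C2 would be stretched beyond a normal single bond. The forecaster assumed that C6-C2 would have to be largely severed at that point, so that it should be the longer of the two.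

Now to the calculation, starting with the geometry of the ring. On the side of the new bond, the optimised saddle point shows a C2-O5 distance of 1.56 Å at the transition state, against a C2-O5 distance of 1.34 Å at the product end of the path. The blind forecast of 1.90 Å for C2-O5 at the transition state came out 0.34 Å too long. The bond that ties the formyl group to the skeleton starts from a C6-C2 distance of 1.47 Å at the reactant end of the path, and at the saddle point one finds a C6-C2 distance of 1.67 Å at the transition state. For this bond, the forecast of 2.10 Å for C6-C2 came out 0.43 Å too long. The third bond of the ring goes from a C1-O5 distance of 1.36 Å at the reactant end of the path to a C1-O5 distance of 2.03 Å at the transition state.

How far has each bond come? A word on terms: by bond order is meant the Wiberg bond order in the IAO basis, by charge the IAO charge, at B3LYP-D3(BJ)/def2-SVP. In these terms, C2-O5 has covered 62% of the way to its product bond order at the transition state, and C6-C2 has covered 39% of the way to its product bond order. For the oxygen's old bond, C1-O5 has covered 73% of the way to its product bond order. Between C1 and C6 the calculation finds a C1-C6 bond order of 1.90. Over the whole ring, the three forming and breaking bonds have made 58% of their change in bond order on average, and the path runs in one stage. As to where the saddle point lies along the path, the blind forecast that the transition state would be late does not hold: the saddle point is central.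

What remains is the energy, and here a convention is needed: the level is ωB97M-V/def2-TZVP//B3LYP-D3(BJ)/def2-SVP in the gas phase and the energies are given in electronic energy, unless something else is named; a barrier is counted from the minimum at the reactant end of the path. The two ends of the path are separated by a 22.1 kcal/mol reaction energy in electronic energy between the minima at the two ends of the path at ωB97M-V/def2-TZVP//B3LYP-D3(BJ)/def2-SVP in the gas phase. Another functional on the same geometries yields a barrier of 81.1 kcal/mol in electronic energy above the minimum at the reactant end of the path at M06-2X/def2-TZVP//B3LYP-D3(BJ)/def2-SVP in the gas phase. The height in question here is a barrier of 78.2 kcal/mol in electronic energy above the minimum at the reactant end of the path at ωB97M-V/def2-TZVP//B3LYP-D3(BJ)/def2-SVP in the gas phase. The blind forecast of 63.0 kcal/mol for the barrier in electronic energy above the minimum at the reactant end of the path at ωB97M-V/def2-TZVP//B3LYP-D3(BJ)/def2-SVP in the gas phase came out 15.2 kcal/mol too low.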